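`O=C[c:1]1nc[cH:9][n:2][n:7]1.COC(C[C:8]#[CH:3])OC`

Take the structures as drawn, class, and start on the left. That molecule is a six-membered ring with three nitrogens and a formyl group on one carbon. The formyl group sits on C1, and C1 is bonded to N7 and to another ring nitrogen. N7 is bonded to N2, and N2 to C9, which carries a hydrogen. Now the partner, a terminal alkyne. C3 carries a hydrogen, and C8 carries a methylene group, which leads on to a carbon bearing two methoxy groups. Written out, the reaction is `O=C[c:1]1nc[cH:9][n:2][n:7]1.COC(C[C:8]#[CH:3])OC>>COC(C[c:8]1[cH:9]cn[c:1](C=O)[cH:3]1)OC.[N:2]#[N:7]`.

Read across the arrow with me. C1-C3 and C9-C8 are new bonds, C1-N7 and N2-C9 break, and N2 and N7 stay joined and leave as `N#N`. C3 and C8 stay joined as well, so a new ring closes, and in `COC(C[c:8]1[cH:9]cn[c:1](C=O)[cH:3]1)OC` you find the formyl group still on C1 and the methylene group still on C8. As drawn, from left to right, this step is a Diels-Alder reaction of a triazine or pyridazine with an alkyne in which dinitrogen leaves in the same kinetic step. From the saddle point the path followed at this level leads down to the aromatic ring and dinitrogen and passes the bicyclic adduct's geometry without stopping at a minimum.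

Two conventions, and then we walk the path. Unless something else is named, an energy here is an electronic energy at B3LYP-D3(BJ)/def2-SVP in the gas phase and a barrier is counted from the complex of the two partners. By bond order is meant the Wiberg bond order in the IAO basis. The path runs in two stages through a single transition state, with no minimum between them.

Keep your eye on C1 and C3, on C9 and C8, and on the ring bonds C1-N7 and N2-C9. In the computed path, the point at 1% of the stretch of the path in which the bonds change has an electronic energy at B3LYP-D3(BJ)/def2-SVP in the gas phase of 16.7 kcal/mol above the complex of the two partners, with 2.51 Å for C1-C3 (bond order 0.08), 2.53 Å for C9-C8 (0.09), 1.35 Å for C1-N7 (1.35), 1.34 Å for N2-C9 (1.42).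

Where does the transition state lie? 18% of the stretch of the path in which the bonds change lies before the transition state. At the transition state the four forming and breaking bonds stand, on average, at 20% of their change in bond order; under 40% counts as early and over 60% as late, so it is early; the per cent of the stretch measures something else, the place on the way. How high is it? The calculation finds a 23.6 kcal/mol barrier in electronic energy above the complex of the two partners at B3LYP-D3(BJ)/def2-SVP in the gas phase. Beside it stands a 24.7 kcal/mol barrier in electronic energy above the complex of the two partners at ωB97M-V/def2-TZVP//B3LYP-D3(BJ)/def2-SVP in the gas phase. Which bonds stand level at that saddle point? C9-C8 and C1-C3 are about equally far along at the transition state, and at the transition state, C1-N7 and N2-C9 are about equally far along.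

And along the path, do C1-C3 and C9-C8 change together, or one after the other? Along the path C1-C3 and C9-C8 change together. How do the breaking bonds stand against C1-C3? Along the path C1-C3 changes before C1-N7, and along the path C1-C3 changes before N2-C9. And against C9-C8? Along the path C1-N7 lags behind C9-C8, and along the path N2-C9 lags behind C9-C8.

Now go back to the four bonds C1-C3, C9-C8, C1-N7 and N2-C9. The computed path tells you that the point at 49% of the stretch of the path in which the bonds change has an electronic energy at B3LYP-D3(BJ)/def2-SVP in the gas phase of 16.4 kcal/mol below the complex of the two partners, with 1.60 Å for C1-C3 (bond order 0.94), 1.58 Å for C9-C8 (0.94), 1.54 Å for C1-N7 (0.87), 1.52 Å for N2-C9 (0.92). The point at 49% of that stretch is not the path's end: its energy stands 86.7 kcal/mol above the minimum at the product end of the path. The calculation gives a reaction energy that comes to -103.1 kcal/mol in electronic energy between the minima at the two ends of the path at B3LYP-D3(BJ)/def2-SVP in the gas phase.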